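`CC(=O)[N-:6]/[N+:7](C)=[N:3]/C.C[C:2]#[C:5]Br`

Two bonds form, N3-C2 and N6-C5, and in the same step N3-N7 drops to a single bond while C2-C5 goes from a triple bond to a double bond. The whole change is drawn as `CC(=O)[N-:6]/[N+:7](C)=[N:3]/C.C[C:2]#[C:5]Br>>CC(=O)[N:6]1[N:7](C)[N:3](C)[C:2](C)=[C:5]1Br`. No atom leaves either molecule, so the product holds every atom of the two reactants.

The first reactant, `C/N=[N+](\C)[N-]C(C)=O`, is an open chain of three nitrogen atoms, labelled as `CC(=O)[N-:6]/[N+:7](C)=[N:3]/C`. N6, at one end of the chain, carries an acetyl group and a formal negative charge. N7, the central atom, carries a methyl group and a formal positive charge, and it is joined to N6 by a single bond as drawn. N3, at the other end, carries a methyl group and is the partner of N7 in the drawn double bond.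

The second reactant, `CC#CBr`, labelled as `C[C:2]#[C:5]Br`, has a substituent at each end of its triple bond: C2 carries a methyl group and C5 carries a bromine atom. Neither carbon bears a hydrogen.

The pairing of the atoms is therefore fixed by the drawing: the methyl-bearing nitrogen end meets the methyl-bearing carbon, and the acetyl-bearing nitrogen end meets the bromine-bearing carbon.

The product, `CC(=O)N1C(Br)=C(C)N(C)N1C`, is a five-membered ring of three nitrogen atoms and two carbon atoms, labelled as `CC(=O)[N:6]1[N:7](C)[N:3](C)[C:2](C)=[C:5]1Br`. Every group stays on its original atom. The acetyl group sits on N6, between N7 and C5, and the bromine atom sits on C5, next door to it. The methyl groups sit on N7, N3 and C2, which gives three methyl groups in a row along the ring. The formal charges of the chain are gone in the drawn product, and the ring keeps one double bond, between its two carbon atoms.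

36 reactions that we have computed ourselves make up a card of this reaction's class: each, as drawn, a 1,3-dipolar cycloaddition of an azimine to an alkyne, each with a path that joins its two ends; all of them pair an azimine with an internal alkyne or ethyne. The level is ωB97M-V/def2-TZVP//B3LYP-D3(BJ)/def2-SVP in the gas phase, the energies are electronic, and a barrier counts from the separated molecules. On the card the middle eight tenths of the barriers run from 8.0 kcal/mol to 21.5 kcal/mol, around a median of 13.7 kcal/mol. How far such an estimate carries, the members show: left out in turn and given the median of the others, they are missed by 3.5 kcal/mol on the mean; for 53% of them the estimate lies within two kcal/mol. Made without this reaction, the estimate is 13.5 kcal/mol. Computed for this reaction itself, the barrier is 13.8 kcal/mol. That lies inside the span of the card's middle eight tenths. The estimate missed by 0.3 kcal/mol, too low; that is smaller than the card's mean error of 3.5 kcal/mol. At the saddle point, N3-C2 measures 2.08 Å to 2.20 Å in eight of ten of the card's reactions, 2.15 Å by the card's estimate and 2.20 Å in the calculation; N6-C5 measures 2.12 Å to 2.22 Å in eight of ten of the card's reactions, 2.19 Å by the card's estimate and 2.22 Å in the calculation. Judged by how far the bond changes have come, the transition state is early.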